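The groups on and next to the reacting atoms can be read straight off the drawing: `C[C:5]1=[C:2](c2cccc(Cl)c2)[CH2:7][C:8](=O)[O:6][CH2:1]1>>C[C:5]([C:2](c1cccc(Cl)c1)=[CH2:7])=[CH2:1].O=[C:8]=[O:6]`. As drawn, from left to right, this step is a retro-hetero-Diels-Alder loss of carbon dioxide from a 3,6-dihydro-2-pyranone to a diene. The reactant `C[C:5]1=[C:2](c2cccc(Cl)c2)[CH2:7][C:8](=O)[O:6][CH2:1]1` is a six-membered ring, running C5, C2, C7, C8, O6, C1 and back to C5. C5 and C2 are joined by the ring's carbon-carbon double bond. C5 carries a methyl group. C2 carries a benzene ring with a chlorine in the meta position. C7 is a methylene group standing between C2 and the carbonyl carbon C8. C8 bears its carbonyl oxygen outside the ring and is bonded to the ring oxygen O6, and this stretch of the ring is the ester group. C1 is a second methylene group, linking O6 to C5. Neither methylene carbon carries anything beyond its two hydrogens. Two bonds break: C7-C8 and C1-O6. Both are single bonds of the ring, and they flank the ester group. C8 and its two oxygens come away as carbon dioxide, `O=[C:8]=[O:6]`, and O6-C8 rises to a double bond. The four remaining ring carbons form the open chain of `[CH2:1]=[C:5](C)[C:2](=[CH2:7])c1cccc(Cl)c1`: C7-C2 rises to a double bond, C5-C1 rises to a double bond, and C2-C5 drops to a single bond. C7 and C1 are now methylene ends, with the chlorinated benzene ring on C2 and the methyl group on C5. Geometries from B3LYP-D3(BJ)/def2-SVP; on them electronic energies in the gas phase, barriers from the reactant at its lowest located minimum. The barrier of this step: 38.3 kcal/mol at B3LYP-D3(BJ)/def2-SVP; 35.6 kcal/mol at B3LYP-D3(BJ)/def2-TZVP; the move, -2.7 kcal/mol. The class's own record, 476 steps computed alike: a median move of -2.9 kcal/mol, eight of ten from -3.5 kcal/mol to -2.3 kcal/mol: this step lies inside that span. What to allow for on a next step of this class computed alike: 0.6 kcal/mol around the barrier at B3LYP-D3(BJ)/def2-SVP with the class's median added, as in eight of ten or more of these steps. Held against this step: the sum, 35.4 kcal/mol, lies 0.2 kcal/mol from the barrier at B3LYP-D3(BJ)/def2-TZVP, 35.6 kcal/mol: inside the allowance. This step's barrier is better taken from ωB97M-V/def2-TZVP, which on the same geometries gives 44.4 kcal/mol.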